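`C([O:2][c:4]1[c:7]([cH:9]c(COc2ccc3[C@H](CC(=O)O)COc3c2)cc1)-[n:8]1[c:3](cc[c:5]1[CH3:6])[CH3:1])C`

We start with the rings and how they are joined: a pyrrole, held through its nitrogen N8 to carbon C7 of a benzene ring, and that benzene ring tied by a methylene and an ether oxygen to a second benzene ring, which carries a fused oxygen ring and an acetic acid chain. We put it on the board as `C([O:2][c:4]1[c:7]([cH:9]c(COc2ccc3[C@H](CC(=O)O)COc3c2)cc1)-[n:8]1[c:3](cc[c:5]1[CH3:6])[CH3:1])C`. The moving part is N8-C7, the single bond from the pyrrole to its benzene ring. The step is the passage of two linked aromatic rings through one plane. Around N8-C7, C3 bears a methyl group, C5 bears a methyl group, C4 bears an ether oxygen and C9 bears a hydrogen.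

The forecaster, given only the drawing and the motion, began with the resting shape. The methyls on C3 and C5 seemed to crowd the ortho neighbours, and conjugation across N8-C7 looked too weak to resist, which left the rings close to perpendicular, with a small tilt allowed by the unsymmetrical benzene ring and a weak touch between methyl hydrogens and O2. In the flat form the forecaster saw a pair of contacts arising together, the methyl on C3 against H9 and the methyl on C5 against O2, and judged the second the harder one, although oxygen was small and the ethyl group could point away. The splayed outer bonds of the pyrrole were thought to carry the methyls farther from the benzene ring than a larger ring would. Relaxation was counted on as well, since the angles at C7 and N8 could open, the methyls could bend out of plane and the rings could pucker. Little conjugation seemed likely to return in the flat form, and the remote benzyl ether and acid chain were set aside as offering negligible buttressing. The forecaster therefore committed to a moderately high barrier.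

A neural network potential named OrbMol v2 supplied both geometries and energies. We now follow the turn from the drawn form, through the saddle point, and on to a form drawn alike. How far do the rings swing? The angle between the two ring planes goes from about 70° before the turn to 3° in the transition structure and to about 70° after the turn. On the twist at the start the forecaster said 80°, which is about 10° too wide. In the flat form C3 lines up with C9, and C5 with C4. How close do the contacts get? Where C3 passes C9, H1···H9 closes to 1.81 Å in the transition structure. At the transition state, where C5 meets C4, H6···O2 is down to 2.29 Å. Next we look at the bond itself and at the frame around it. N8-C7 runs from 1.42 Å through 1.44 Å at the saddle to 1.42 Å. The angle N8-C7-C9 reads 118° at the saddle point, against 120° before the turn and 120° after the turn. The dihedral angle C3-N8-C7-C4 is 178° at the transition state. The potential was trained to match ωB97M-V with def2-TZVPD. What does the passage cost? Barriers start from the starting form, in gas-phase electronic energy. We read off a climb of 27.4 kcal/mol to the saddle point. The path was traced from one initial conformer. On the barrier the forecaster said 16.0 kcal/mol, which is 11.4 kcal/mol too low. End minus start comes to 0.0 kcal/mol, and the two count as level. The passage with C3 facing C4 was not computed.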